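`[CH2:6]=[N+:8]=[N-:5].CC(C)N1C(=O)[CH:9]=[CH:1]C1=O`

What happens when diazomethane meets this maleimide, and how high is the barrier?

The bonds to make are C6-C9 and N5-C1, and you can read them off the labelled reaction: `[CH2:6]=[N+:8]=[N-:5].CC(C)N1C(=O)[CH:9]=[CH:1]C1=O>>CC(C)N1C(=O)[C@@H:9]2[CH2:6][N:8]=[N:5][C@@H:1]2C1=O`. Nothing has to break outright. C6-N8 drops to a single bond, and C9-C1 drops to a single bond as well. N8-N5 is drawn double on both sides of the arrow, so the drawing alone shows no change there.

Take the diazo partner, `[CH2:6]=[N+:8]=[N-:5]`. It is a chain of three heavy atoms: C6 is a methylene end, N8 is the central nitrogen with the formal plus charge, and N5 is the terminal nitrogen with the formal minus charge. Now the other partner, `CC(C)N1C(=O)[CH:9]=[CH:1]C1=O`. Its five-membered ring holds a nitrogen with an isopropyl group, two carbonyl groups and, between those two, the double bond C9-C1. Each of C9 and C1 bears one hydrogen and one carbonyl carbon, and the drawing gives them the same surroundings.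

The two ends of the chain bond to the two alkene carbons: C6 to C9 and N5 to C1. At the saddle point the reacting atoms C6, N8, N5, C1 and C9 form a ring of five atoms. The product, `CC(C)N1C(=O)[C@H:1]2[N:5]=[N:8][CH2:6][C@H:9]2C1=O`, has a new five-membered ring, fused to the old one at C9-C1. There N8 and N5 carry no formal charge and are joined by a double bond, and C6 is a methylene group between C9 and N8. As drawn, the carbonyl groups, the imide nitrogen and the isopropyl group keep all their bonds.

How high is the pass to that ring?

No structure was relaxed in a solvent: each number there rests on single points at the gas-phase geometries and is set against the gas phase; energies are electronic, at B3LYP-D3(BJ)/def2-SVP, the barrier counted from the complex of the two partners; 0.5 kcal/mol or less counts as about the same. In the calculation, closing this ring costs a barrier of 11.3 kcal/mol in the gas phase. In acetonitrile the conductor-like model lowers the barrier by 3.0 kcal/mol and SMD lowers it by 2.6 kcal/mol. In toluene the conductor-like model lowers the barrier by 1.6 kcal/mol and SMD lowers it by 1.0 kcal/mol. In the conductor-like model the barrier comes out 1.4 kcal/mol lower in acetonitrile than in toluene. Charges are IAO charges. The labelled atoms are the methylene carbon C6, the nitrogens N8 and N5 and the alkene carbons C9 and C1, and at them C6-C9 and N5-C1 form while C6-N8 and C9-C1 drop to single bonds. The labelled atoms bear 0.23 e less charge, whatever its sign, at the transition state than at the reactant end of the path. Take 100 steps computed alike whose labelled atoms bear over 0.10 e less charge, signs aside, at the transition state: acetonitrile in the conductor-like model lowers the barrier in 31 of them, leaves it about the same in 37 and raises it in 32; this step is among the 31 with the lower barrier; in SMD acetonitrile lowers this step's barrier.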